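`CCC[C:9](CCC)=[N+:5](C)[BH3-:3]`

H3-C9 has to be made and B3-H3 has to be broken, as the drawing has it: `CCC[C:9](CCC)=[N+:5](C)[BH3-:3]>>CCC[CH:9](CCC)[N:5](C)[BH2:3]`. The step drawn here, read from left to right, is a hydride shift from boron to carbon in the Lewis adduct of a borane and an imine. The step starts from the Lewis adduct of the borane and the imine, and the B-N bond stays; the saddle point and the path are computed here for that adduct alone, in the gas phase.

Start with what the drawing tells a bench chemist. On the left, B3 carries three hydrogens, H3 among them, and a formal negative charge. N5 carries a methyl group and the formal positive charge. C9 is double-bonded to N5 and holds two propyl chains. On the right the formal charges are gone, C9 holds the former H3 and both chains, and C9-N5 drops to a single bond. H3 has to get from B3 to C9, and those two atoms are linked through N5.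

That leaves me with some plain questions. How far has the hydrogen left boron at the top of the pass, and how close is it to carbon? The optimised saddle point has H3-C9 at 1.91 Å and B3-H3 at 1.26 Å at the transition state. For scale, the ends of the path have B3-H3 at 1.22 Å at the reactant end of the path and H3-C9 at 1.10 Å at the product end of the path.

How much of the bonding has changed by then? By bond order is meant the Wiberg bond order in the IAO basis, by charge the IAO charge, at B3LYP-D3(BJ)/def2-SVP. H3-C9 has made 11% of its change in bond order at the transition state, and B3-H3 has made 19% of its change in bond order. The two forming and breaking bonds have made 15% of their change in bond order on average. Where does that place this point between reactant and product? The saddle point is early.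

What is happening around nitrogen at that moment? The calculation has a C9-N5 bond order of 1.38 at the transition state and a B3-N5 bond order of 0.69.

What charge does the travelling hydrogen carry? The computed structures have a charge of -0.04 e on H3 at the reactant end of the path and a charge of 0.00 e on H3 at the transition state. And has the receiving carbon taken up electrons by then? Here the same comparison gives a charge of 0.21 e on C9 at the reactant end of the path and a charge of 0.29 e on C9 at the transition state.

How does the path run from one end to the other? The path runs in two stages through a single transition state, with no minimum between them.

Now for what any chemist planning a reaction asks next: how high is the climb, and does the answer depend on the method? The setting, unless another is named: free energy (harmonic, 1 M), PBE0-D3(BJ)/def2-TZVP//B3LYP-D3(BJ)/def2-SVP, the gas phase, with a barrier measured from the reactant at its lowest located minimum. The barrier in free energy (harmonic, 1 M) above the reactant at its lowest located minimum in the gas phase, always with the saddle point and the minima on both sides as optimised at B3LYP-D3(BJ)/def2-SVP, comes to 27.8 kcal/mol at B3LYP-D3(BJ)/def2-SVP, 28.2 kcal/mol at B3LYP-D3(BJ)/6-31G(d), 26.3 kcal/mol at M06-2X/6-31G(d), 26.3 kcal/mol at ωB97X-D/def2-SVP and 25.7 kcal/mol at PBE0-D3(BJ)/def2-TZVP.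

What does a surrounding medium do to that climb? At B3LYP-D3(BJ)/def2-SVP, in electronic energy, the SMD (solvation model based on density) continuum model of toluene in place of the gas phase raises the barrier, counted from the reactant at its lowest located minimum, by 2.3 kcal/mol. Alongside that, at B3LYP-D3(BJ)/def2-SVP, in electronic energy, the SMD (solvation model based on density) continuum model of acetonitrile in place of the gas phase raises the barrier, counted from the reactant at its lowest located minimum, by 4.0 kcal/mol.

Where does the step end? The calculation closes it with a reaction energy of -19.2 kcal/mol at PBE0-D3(BJ)/def2-TZVP//B3LYP-D3(BJ)/def2-SVP in the gas phase, in free energy (harmonic, 1 M), between the reactant and the product, each at its lowest located minimum.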